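The structures as drawn come first: `CO[C:3](=[CH2:4])[O:9][CH2:6]/[CH:5]=[CH:7]/c1cccc([N+](=O)[O-])c1>>CO[C:3]([CH2:4][C@@H:7](c1cccc([N+](=O)[O-])c1)[CH:5]=[CH2:6])=[O:9]`. In the reactant, C3 bears a methoxy group and is joined to O9 and, by a double bond, to the methylene end C4. O9 leads through the methylene C6 to C5, and C5 is doubly bonded to C7. C7 carries a benzene ring with a nitro group in the meta position.

The step drawn here, read from left to right, is a Claisen-type [3,3]-sigmatropic rearrangement of an allyl vinyl or allyl aryl ether, sulfide or amine.

The bond C4-C7 forms and O9-C6 breaks. In the same step C3-O9 rises to a double bond, C6-C5 rises to a double bond, C4-C3 drops to a single bond and C5-C7 drops to a single bond. At the saddle point the reacting atoms form a ring of six atoms, in a chair.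

The forecaster reasoned that the methoxy group on C3 should lower the barrier relative to the parent allyl vinyl ether. It thought the aryl group on C7 should stabilise the partial positive or radicaloid character developing there as the carbon-oxygen bond lengthens. The forecaster judged that the nitro group would act mostly inductively and neither strongly speed nor strongly slow the step. It expected the lost conjugation between ring and alkene to raise the barrier slightly. The forecaster concluded that the barrier should lie somewhat below that of a plain allyl vinyl ether. For the overall energy change, the forecaster reasoned that turning a ketene acetal into an ester should be strongly stabilising, and that the product alkene would give some of this back by losing conjugation with the ring. It concluded that the step should run clearly downhill.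

As to the height of the climb, unless something else is named, an energy here is an electronic energy at ωB97M-V/def2-TZVP on geometries from B3LYP-D3(BJ)/def2-SVP in the gas phase and a barrier is counted from the reactant at its lowest located minimum. The calculation finds a 25.2 kcal/mol barrier above the reactant at its lowest located minimum, in electronic energy at ωB97M-V/def2-TZVP//B3LYP-D3(BJ)/def2-SVP in the gas phase. The blind forecast of 27.0 kcal/mol for the barrier in electronic energy above the reactant at its lowest located minimum at ωB97M-V/def2-TZVP//B3LYP-D3(BJ)/def2-SVP in the gas phase turned out 1.8 kcal/mol too high, which counts as a hit.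

That figure is a bare electronic energy. Zero-point energy is the vibrational energy that a molecule keeps even at absolute zero. With this term included, the saddle point stands at a 23.6 kcal/mol barrier above the reactant at its lowest located minimum, in electronic energy with zero-point energy at ωB97M-V/def2-TZVP//B3LYP-D3(BJ)/def2-SVP in the gas phase. The enthalpy comes to a 23.4 kcal/mol barrier above the reactant at its lowest located minimum, in enthalpy at ωB97M-V/def2-TZVP//B3LYP-D3(BJ)/def2-SVP in the gas phase. The harmonic free energy gives a 24.7 kcal/mol barrier above the reactant at its lowest located minimum, in free energy (harmonic, 1 atm) at ωB97M-V/def2-TZVP//B3LYP-D3(BJ)/def2-SVP in the gas phase. Treating the low modes after Grimme brings a 24.2 kcal/mol barrier above the reactant at its lowest located minimum, in free energy (low modes after Grimme, 1 atm) at ωB97M-V/def2-TZVP//B3LYP-D3(BJ)/def2-SVP in the gas phase. Changing the standard state of the harmonic value brings a 24.7 kcal/mol barrier above the reactant at its lowest located minimum, in free energy (harmonic, 1 M) at ωB97M-V/def2-TZVP//B3LYP-D3(BJ)/def2-SVP in the gas phase. For the low-mode treatment, the same change brings a 24.2 kcal/mol barrier above the reactant at its lowest located minimum, in free energy (low modes after Grimme, 1 M) at ωB97M-V/def2-TZVP//B3LYP-D3(BJ)/def2-SVP in the gas phase.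

The level of theory is the next thing to vary, with the structures held fixed. Level after level on the same structures (the saddle point and the minima on both sides, from B3LYP-D3(BJ)/def2-SVP), the barrier in electronic energy above the reactant at its lowest located minimum in the gas phase reads 20.0 kcal/mol at B3LYP-D3(BJ)/def2-SVP, 21.1 kcal/mol at B3LYP/6-31G(d), 23.3 kcal/mol at PBE0-D3(BJ)/def2-SVP, 26.9 kcal/mol at ωB97X-D/def2-SVP and 25.2 kcal/mol at ωB97M-V/def2-TZVP. Set against the level of the geometries, in electronic energy in the gas phase, the change from B3LYP-D3(BJ)/def2-SVP to PBE0-D3(BJ)/def2-SVP//B3LYP-D3(BJ)/def2-SVP raises the barrier, counted from the reactant at its lowest located minimum, by 3.3 kcal/mol. Likewise, in electronic energy in the gas phase, the change from B3LYP-D3(BJ)/def2-SVP to ωB97X-D/def2-SVP//B3LYP-D3(BJ)/def2-SVP raises the barrier, counted from the reactant at its lowest located minimum, by 6.9 kcal/mol.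

The step leads to the ester `C=C[C@@H](CC(=O)OC)c1cccc([N+](=O)[O-])c1`. The path ends with a reaction energy of -33.2 kcal/mol between the minima at the two ends of the path, in electronic energy at B3LYP-D3(BJ)/def2-SVP in the gas phase. The calculation reaches a reaction energy of -35.6 kcal/mol between the minima at the two ends of the path, in electronic energy at ωB97M-V/def2-TZVP//B3LYP-D3(BJ)/def2-SVP in the gas phase. A separate count yields a reaction energy of -33.3 kcal/mol between the reactant and the product, each at its lowest located minimum, in electronic energy at ωB97M-V/def2-TZVP//B3LYP-D3(BJ)/def2-SVP in the gas phase. The blind forecast of -20.0 kcal/mol for the reaction energy in electronic energy between the reactant and the product, each at its lowest located minimum at ωB97M-V/def2-TZVP//B3LYP-D3(BJ)/def2-SVP in the gas phase turned out 13.3 kcal/mol too high.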